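`F/[CH:4]=[CH:7]/[CH:9]=[CH2:6].N#C/[CH:3]=[CH:1]\C#N`

On seeing the structures, the forecaster thought of a ring closure in a single pass. A four-carbon chain runs from C4 through C7 and C9 to C6. It meets the double bond C3-C1 of the other molecule. As drawn, C6-C3 forms and C4-C1 forms, and the product holds a six-membered ring with fluorine on C4 and a cyano group on each of C1 and C3.

How would the two new bonds compare in length? The forecaster reasoned that the two cyano groups should leave their molecule short of electrons, so that the fluorinated chain would supply them. It reasoned that fluorine on C4 should shift the reacting orbital toward the other end of the chain, C6. The forecaster concluded that C6-C3 should be the shorter of the two forming bonds at the saddle point. The forecaster argued that the difference should stay limited, since the cyano-bearing molecule would look alike at both its ends.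

Where on the path would the saddle point lie? The forecaster pictured both new bonds as still long and the chain as only partly bent, and it reasoned that the transition state should therefore be central.

How high would the barrier be? The forecaster assumed an electronic cost for the closure. It reasoned that joining two free molecules should cost entropy, and that the chain would also have to reach its folded shape. The guessed barrier in free energy was expected to come from these parts.

Now the calculation, beginning with names: partner A is `[CH2:6]=[CH:9]/[CH:7]=[CH:4]/F`, which bears C4, C6, C7 and C9, and partner B is `N#C/[CH:3]=[CH:1]\C#N`, which bears C1 and C3. The reacting atoms form a ring of six atoms at the endo transition state, and along the path the bonds change in one stage.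

The optimised saddle point has C6-C3 measuring 2.21 Å at the transition state. On this bond, the forecast of 2.14 Å for C6-C3 was 0.07 Å too short, which counts as a hit.

The other forming bond appears as C4-C1 measuring 2.30 Å. The forecast of 2.38 Å for C4-C1 was 0.08 Å too long, which counts as a hit.

The next question is how far the bonds have changed. A word on terms: by bond order is meant the Wiberg bond order in the IAO basis, by charge the IAO charge, at B3LYP-D3(BJ)/def2-SVP. In the calculation C6-C3 has made 37% of its change in bond order at the transition state, and C4-C1 has made 32% of its change in bond order. For the pair, the two forming bonds have made 35% of their change in bond order on average. As to the position of the saddle point, the blind forecast that the transition state would be central does not hold: the saddle point is early.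

The height remains. The convention comes in here: barriers are counted from the separated molecules; unless something else is named they are given in free energy (harmonic, 1 atm), in the gas phase, at ωB97M-V/def2-TZVP//B3LYP-D3(BJ)/def2-SVP. The climb comes out as a 32.2 kcal/mol barrier in free energy (harmonic, 1 atm) above the separated molecules at ωB97M-V/def2-TZVP//B3LYP-D3(BJ)/def2-SVP in the gas phase. Against that number, the blind forecast of 31.0 kcal/mol for the barrier in free energy (harmonic, 1 atm) above the separated molecules at ωB97M-V/def2-TZVP//B3LYP-D3(BJ)/def2-SVP in the gas phase was 1.2 kcal/mol too low, which counts as a hit.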